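Student: How do I judge the barrier for joining propene to acetamidine when nothing has yet been computed for this pair?

Tutor: Begin with the drawings and list the bonds that change. The alkene is `C[CH:9]=[CH2:2]` and the amidine is `[H]/N=[C:6](/C)[NH2:5]`. In the product, `[H]/N=[C:6](/C)[CH:9](C)[CH2:2][NH2:5]`, the amino nitrogen N5 is no longer attached to C6. It is attached to the methylene carbon C2 of the former alkene. The carbon C6 now holds C9, the alkene carbon that carries the methyl group. Two bonds form, C6-C9 and N5-C2. One bond breaks, C6-N5. C9-C2 drops to a single bond. The alkene has been inserted between C6 and N5, and the imine nitrogen with its hydrogen is drawn the same on both sides. The four reacting atoms C6, C9, C2 and N5 form a ring of four atoms at the transition state. Which other reactions change the same bonds, and what do their barriers tell us about this one?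

Let us hold that question for a moment and look at the case by itself, so that you know what the answer is to be held against. A word on conventions comes before the energies: the level is ωB97M-V/def2-TZVP//B3LYP-D3(BJ)/def2-SVP in the gas phase and the energies are given in electronic energy, unless something else is named; a barrier is counted from the complex of the two partners. For this pair the saddle point lies at a barrier of 70.6 kcal/mol in electronic energy above the complex of the two partners at ωB97M-V/def2-TZVP//B3LYP-D3(BJ)/def2-SVP in the gas phase. Across the whole step, the calculation finds a reaction energy of -9.2 kcal/mol in electronic energy between the minima at the two ends of the path at ωB97M-V/def2-TZVP//B3LYP-D3(BJ)/def2-SVP in the gas phase. As for where the saddle point lies along the path, the transition state is central.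

Now to the relatives. What makes them one class, and how many of them are counted?

The class is defined by the bonds that form, break and change their bond order (C6-C9 and N5-C2 form, C6-N5 breaks, and C9-C2 changes its bond order), by two reactant molecules and by the RGD1 data set, computed anew at B3LYP-D3(BJ)/def2-SVP; nothing else is shared by rule. The numbers of the class are counted over 47 of the reactions of this class from the RGD1 data set that we have computed anew, each with a path of our own that joins its two ends.

The anchor taken from these reactions is a median barrier of the class of 56.5 kcal/mol in electronic energy above the complex of the two partners. Beside it stands a median reaction energy of the class of -6.9 kcal/mol in electronic energy. How does this translate into a number for our pair? Here the class card's estimate of 56.4 kcal/mol for the barrier in electronic energy above the complex of the two partners at ωB97M-V/def2-TZVP//B3LYP-D3(BJ)/def2-SVP in the gas phase, made without this reaction, came out 14.2 kcal/mol too low. How far can such a number be trusted? A test within the class gives a mean absolute error of 7.3 kcal/mol for the card's own estimate of the barrier in electronic energy (the median of the other members), each member left out in turn. In the same test, for 15% of the members the left-out estimate lies within two kcal/mol of the calculated barrier.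

The same procedure can be asked for the geometry of the four-atom ring. What distances does it propose for the three bonds, and what does the optimised saddle point have? The optimised structure has lengths of 2.12 Å for C6-C9 and 1.79 Å for N5-C2 and 1.55 Å for C6-N5 at the transition state. For the new carbon-carbon bond, the class card's estimate of 1.78 Å for C6-C9 at the transition state, made without this reaction, came out 0.34 Å too short. For the new bond to nitrogen, the class card's estimate of 2.02 Å for N5-C2 at the transition state, made without this reaction, came out 0.23 Å too long. For the bond that breaks, the class card's estimate of 1.54 Å for C6-N5 at the transition state, made without this reaction, came out 0.01 Å too short.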